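`[Cl-:7].C[CH2:8][N+:2](C)(C)C`

N2 carries a formal positive charge, three methyl groups and an ethyl group whose methylene carbon is C8. Besides its hydrogens, C8 has only N2 and the methyl end of that ethyl group as neighbours. The other reactant is a free chloride ion, Cl7, with a formal negative charge. The reaction as drawn is `[Cl-:7].C[CH2:8][N+:2](C)(C)C>>C[CH2:8][Cl:7].C[N:2](C)C`.

What changes? Cl7-C8 forms and C8-N2 breaks, so the ethyl group passes from N2 to Cl7, and N2 leaves with its three methyl groups as a neutral amine. An anion and a cation go in, and two neutral molecules come out. As drawn, from left to right, this step is a bimolecular nucleophilic substitution at an onium salt by an anion.

What should the step cost? From the structures one would expect an open approach to the back of the primary carbon C8. The forecaster reasoned that the partial charge on chlorine and nitrogen at the saddle point would be well accommodated. The forecaster judged that the barrier would be that of an ordinary substitution at a primary carbon with a neutral amine leaving.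

And where should the step end? The forecaster reasoned that the loss of ion solvation would take away part of the driving force. The forecaster judged that the new carbon-chlorine bond would be reasonably strong and that the carbon-nitrogen bond of the cation would be weak. The forecaster concluded that the two neutral products would lie below the ions.

How high is the saddle point, then? The level is ωB97M-V/def2-TZVP//B3LYP-D3(BJ)/ma-def2-SVP (with p functions on hydrogen) in a conductor-like polarizable continuum model of acetonitrile, the energies are given in electronic energy and a barrier is counted from the separated molecules, unless something else is named; the geometries were optimised in that medium too. For this step the calculation finds a barrier that comes to 34.1 kcal/mol above the separated molecules, in electronic energy at ωB97M-V/def2-TZVP//B3LYP-D3(BJ)/ma-def2-SVP (with p functions on hydrogen) in a conductor-like polarizable continuum model of acetonitrile. The blind forecast of 22.0 kcal/mol for the barrier in electronic energy above the separated molecules at ωB97M-V/def2-TZVP//B3LYP-D3(BJ)/ma-def2-SVP (with p functions on hydrogen) in a conductor-like polarizable continuum model of acetonitrile was 12.1 kcal/mol too low.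

What happens to that figure as the kind of energy changes? Next on the ladder comes a barrier that comes to 30.9 kcal/mol above the separated molecules, in electronic energy with zero-point energy at ωB97M-V/def2-TZVP//B3LYP-D3(BJ)/ma-def2-SVP (with p functions on hydrogen) in a conductor-like polarizable continuum model of acetonitrile. After it stands a barrier that comes to 31.1 kcal/mol above the separated molecules, in enthalpy at ωB97M-V/def2-TZVP//B3LYP-D3(BJ)/ma-def2-SVP (with p functions on hydrogen) in a conductor-like polarizable continuum model of acetonitrile. Then the ladder reaches a barrier that comes to 37.2 kcal/mol above the separated molecules, in free energy (harmonic, 1 atm) at ωB97M-V/def2-TZVP//B3LYP-D3(BJ)/ma-def2-SVP (with p functions on hydrogen) in a conductor-like polarizable continuum model of acetonitrile. A different handling of the vibrations yields a barrier that comes to 37.5 kcal/mol above the separated molecules, in free energy (low modes after Grimme, 1 atm) at ωB97M-V/def2-TZVP//B3LYP-D3(BJ)/ma-def2-SVP (with p functions on hydrogen) in a conductor-like polarizable continuum model of acetonitrile. A standard state is the reference pressure or concentration at which the free energy of each dissolved molecule is quoted. The molar reference gives a barrier that comes to 35.6 kcal/mol above the separated molecules, in free energy (low modes after Grimme, 1 M) at ωB97M-V/def2-TZVP//B3LYP-D3(BJ)/ma-def2-SVP (with p functions on hydrogen) in a conductor-like polarizable continuum model of acetonitrile. Its harmonic partner is a barrier that comes to 35.3 kcal/mol above the separated molecules, in free energy (harmonic, 1 M) at ωB97M-V/def2-TZVP//B3LYP-D3(BJ)/ma-def2-SVP (with p functions on hydrogen) in a conductor-like polarizable continuum model of acetonitrile.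

From which point is the climb counted? All the figures so far start at the separated molecules. The two partners also form a complex at the reactant end of the path, and that minimum is a zero of its own. Started from there, the calculation reports a barrier that comes to 40.4 kcal/mol above the complex of the two partners, in electronic energy at ωB97M-V/def2-TZVP//B3LYP-D3(BJ)/ma-def2-SVP (with p functions on hydrogen) in a conductor-like polarizable continuum model of acetonitrile. The method used for the geometries has its own gap between the two zeros. Counted from the complex of the two partners the barrier in electronic energy at B3LYP-D3(BJ)/ma-def2-SVP (with p functions on hydrogen) in a conductor-like polarizable continuum model of acetonitrile is 3.9 kcal/mol higher than counted from the separated molecules. One caution: in a basis of this size each partner borrows the other's basis functions once the two are close, which lowers the complex and the transition state by a few kcal/mol against the separated molecules (basis-set superposition).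

Where does the step lead? The blind forecast of -4.0 kcal/mol for the reaction energy in electronic energy between the separate, relaxed molecules of the two sides at ωB97M-V/def2-TZVP//B3LYP-D3(BJ)/ma-def2-SVP (with p functions on hydrogen) in a conductor-like polarizable continuum model of acetonitrile was 23.6 kcal/mol too low. The step has a 19.6 kcal/mol reaction energy between the separate, relaxed molecules of the two sides, in electronic energy at ωB97M-V/def2-TZVP//B3LYP-D3(BJ)/ma-def2-SVP (with p functions on hydrogen) in a conductor-like polarizable continuum model of acetonitrile. The path has a 23.8 kcal/mol reaction energy between the minima at the two ends of the path, in electronic energy at ωB97M-V/def2-TZVP//B3LYP-D3(BJ)/ma-def2-SVP (with p functions on hydrogen) in a conductor-like polarizable continuum model of acetonitrile. The geometry method has a 28.7 kcal/mol reaction energy between the minima at the two ends of the path, in electronic energy at B3LYP-D3(BJ)/ma-def2-SVP (with p functions on hydrogen) in a conductor-like polarizable continuum model of acetonitrile.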